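`o1c(-c2c(Cl)cccc2)cc(=O)c2c1[c:5]([NH:8][C:7](=[O:3])[c:2]1ccc(c[cH:6]1)C)[c:4](cc2O)O`

A: The part that moves is the bond C7-N8, between the carbonyl carbon C7 and the amide nitrogen N8, in this molecule: `o1c(-c2c(Cl)cccc2)cc(=O)c2c1[c:5]([NH:8][C:7](=[O:3])[c:2]1ccc(c[cH:6]1)C)[c:4](cc2O)O`

B: No bond forms or breaks: this is a rotation about the bond from carbon to nitrogen of an N-aryl amide.

A: C7 carries O3 and, through C2, a benzene ring with a methyl group para to C2. N8 carries H8 and, through C5, a fused ring system. Beside C5 stands C4 with its hydroxyl group, and on the other side of C5 stands the ring carbon bearing the ring oxygen. Another hydroxyl sits on the same benzene ring, and the oxygen-containing ring bears a chlorophenyl group.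

B: OrbMol v2 (a neural network potential) supplied both energies and geometries. Before those results came a forecast, made from the drawing and the motion alone.

A: The forecaster saw an amide bond that lost the overlap between the nitrogen lone pair and the carbonyl as it turned, and judged that the aryl ring on N8, pushed out of line by its ortho oxygen groups, and the aroyl group on C7 left the barrier somewhat below that of a simple alkyl amide. The forecaster then reasoned that a hydrogen bond from the hydroxyl on C4 to O3 held the start down further. That contact was lost at the saddle, though a weak contact between the hydroxyl and the pyramidalised nitrogen won part of the cost back. For the end, the forecaster pictured the aryl groups on the same side, stacked face to face with some repulsion and without the hydroxyl contact, while some attraction between the rings offset this only in part. The end was therefore placed clearly above the start. At the saddle, the forecaster had C7-N8 losing its double-bond character and stretching toward a single bond.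

B: What did the calculation give for the energies?

A: Gas-phase electronic energy is meant, measured from the starting minimum. The path passes through a saddle point 15.5 kcal/mol above the start. The barrier belongs to a single starting conformer.

B: The forecast of 16.5 kcal/mol for the barrier lay 1.0 kcal/mol too high.

A: The same path has a barrier of 12.8 kcal/mol for the way back.

B: And where does the path end?

A: The end lies 2.7 kcal/mol above the start.

B: The guess for end minus start, 7.0 kcal/mol, proved 4.3 kcal/mol too high.

A: The potential was fitted to ωB97M-V with def2-TZVPD.

B: Which atoms change sides?

A: In the starting form C5 stands on the side of O3, and in the final form H8 does.

B: How do the torsions run?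

A: The torsion O3-C7-N8-H8 moves from about -160° through 57° at the top of the barrier to about 0°. The torsion angle O3-C7-N8-C5 passes from about 0° through -61° at the top of the barrier to about -150°. At the top of the barrier C5 and H8 straddle the carbonyl plane and lean toward O3.

B: What does the nitrogen do?

A: The total of the bond angles around N8 is 357° in the starting form, about 325° at the top of the barrier and 354° in the final form.

B: And the carbonyl?

A: C7-O3 measures 1.21 Å at the top of the barrier, against 1.22 Å in the starting form and 1.22 Å in the final form.

B: What of the aryl rings on each side?

A: The twist about C2-C7 (zero when flat) goes from about 25° in the starting form to about 5° at the top of the barrier and to about 35° in the final form. The twist about N8-C5 (zero when flat) moves from about 60° through about 90° at the top of the barrier to about 60°.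

B: And the axis itself?

A: C7-N8 passes from 1.37 Å through 1.46 Å at the top of the barrier to 1.38 Å.

B: On the axis at the saddle point the forecaster offered 1.43 Å, which is 0.03 Å too short.

A: Only one of the two paths over the top was followed.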